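The forecaster thought at once of an intramolecular hydrogen shift over a conjugated chain, with the hydrogen shared between a nitrogen end and a carbon end. The forecaster pictured a cyclic arrangement at the saddle point and expected the pi system to be spread over the heavy atoms of that ring.

The drawn structures give the frame for this. The reactant is `[H]/N=C(C)/[C:8](=[C:6](\C)[CH:2]=[CH2:5])[NH2:3]` and the product is `[H]/[N:3]=[C:8](C(C)=N)/[C:6](C)=[CH:2]/[CH3:5]`. In the reactant H3 sits on the amino nitrogen N3, which is bonded to C8. From C8 the chain runs through C6 and C2 to the terminal methylene carbon C5. Between reactant and product N3-H3 breaks and C5-H3 forms. C8-N3 rises to a double bond, C8-C6 drops to a single bond, C6-C2 rises to a double bond, and C2-C5 drops to a single bond. The atoms N3, C8, C6, C2, C5 and H3 make up a ring of six atoms at the transition state.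

On the barrier, the forecaster reasoned that the ring would have to pucker and the chain would have to compress for the hydrogen to reach from one end to the other. The forecaster argued that this should keep the barrier up, while it thought that the nitrogen terminus and the amino group should bring it below that of an all-carbon shift. On the geometry, the forecaster expected the hydrogen to lie roughly between its two partners and somewhat closer to nitrogen. It reasoned that the bond to nitrogen being broken is the shorter of the two kinds of bond. The forecaster also thought that a product somewhat below the reactant in energy should pull the saddle point a little toward the reactant side. Its committed guess for the character of the transition state was that it would be central.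

Now the calculation. At the saddle point the geometry shows C5-H3 at 1.36 Å and N3-H3 at 1.56 Å at the transition state. For the electronic description, by bond order is meant the Wiberg bond order in the IAO basis, by charge the IAO charge, at B3LYP-D3(BJ)/def2-SVP on the data set's geometries. The two bonds to the hydrogen show a C5-H3 bond order of 0.49 at the transition state and an N3-H3 bond order of 0.34. On the share of change in each: C5-H3 has made 52% of its change in bond order, and N3-H3 has made 62% of its change in bond order. Along the heavy-atom chain the calculation gives a C8-N3 bond order of 1.51, a C8-C6 bond order of 1.33 and a C6-C2 bond order of 1.35. The remaining bond of the ring has a C2-C5 bond order of 1.37, and the six changes give a synchronicity of 0.91 at the transition state.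

For the energies, what follows is electronic energy at B3LYP-D3/TZVP in the gas phase wherever nothing else is named, with each barrier counted from the reactant as the data set optimised it on its own. The saddle point and the energies, at B3LYP-D3/TZVP, come from the RGD1 data set, which assigned the saddle point to this reaction with a trained classifier and reports no path followed from it at a DFT level; ours, on the data set's geometries, are the bond orders and charges, at B3LYP-D3(BJ)/def2-SVP. The calculation gives a barrier in electronic energy at B3LYP-D3/TZVP in the gas phase (above the reactant as the data set optimised it on its own) that comes to 62.0 kcal/mol. Between the two sides it gives a -1.6 kcal/mol reaction energy in electronic energy at B3LYP-D3/TZVP in the gas phase (between the molecules of the two sides, each as the data set optimised it on its own). For the back reaction it gives a reverse barrier in electronic energy at B3LYP-D3/TZVP in the gas phase (above the product as the data set optimised it on its own) that comes to 63.7 kcal/mol.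

The verdicts come item by item. On the height of the barrier: the blind forecast of 27.0 kcal/mol for the barrier in electronic energy at B3LYP-D3/TZVP in the gas phase (above the reactant as the data set optimised it on its own) came out 35.0 kcal/mol too low. On the forming bond: the blind forecast of 1.42 Å for C5-H3 at the transition state came out 0.06 Å too long, which counts as a hit. On the breaking bond: the forecast of 1.30 Å for N3-H3 came out 0.26 Å too short. On the character of the saddle point: the blind forecast that the transition state would be central holds: this is a central transition state.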